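`[CH2:7]=[N+:4]=[N-:1].c1coc([C:5]#[CH:2])n1>>c1coc([C:5]2=[CH:2][CH2:7][N:4]=[N:1]2)n1`

`[CH2:7]=[N+:4]=[N-:1].N#CC[C:5]#[CH:2]>>N#CC[C:5]1=[CH:2][CH2:7][N:4]=[N:1]1`

The two reactions shown share their class: either one, taken from left to right as drawn, is a 1,3-dipolar cycloaddition of a diazo compound to an alkyne.

Same in both the oxazol-2-yl member and the cyanomethyl member: the left-hand side is two separate molecules, the diazo compound and a terminal alkyne, and the right-hand side is one molecule with a ring of five atoms, running C5, C2, C7, N4, N1. In the diazo compound, the methylene carbon C7 is double-bonded to N4, which carries the positive formal charge, and N4 is double-bonded to N1, which carries the negative one. In the alkyne, C2 carries the hydrogen and C5 carries the group. The right-hand side has two bonds that the left-hand side lacks: C7-C2 forms, and N1-C5 forms. C7-N4 drops to a single bond. C2-C5 is triple on the left-hand side and double on the right-hand side. The formal charges on N4 and N1 are gone.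

The one thing changed is the group on C5, on both sides of each reaction. In the oxazol-2-yl member it is an oxazole ring, joined to C5 through the ring carbon between the ring's oxygen and nitrogen. In the cyanomethyl member it is a methylene carbon bonded directly to C5, with the cyano group on that methylene, one carbon away from C5.

What is compared throughout is the electronic reaction energy at B3LYP-D3(BJ)/def2-SVP; two reaction energies within 1.0 kcal/mol of each other are too close to call; otherwise the more negative one is named as the lower; reactants and products keep their gas-phase structures, and the solvent model is applied to these in a single-point calculation; right-hand side less left-hand side, taken between the separate, relaxed molecules of the two sides: that is either member's reaction energy.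

In the gas phase, -57.3 kcal/mol is computed as the reaction energy of the oxazol-2-yl member, -58.7 kcal/mol as that of the cyanomethyl member; the cyanomethyl member's reaction energy is the lower of the two, by 1.4 kcal/mol.

Taken in a conductor-like polarizable continuum model of toluene, the reaction energy is -58.0 kcal/mol in the oxazol-2-yl member's case and -59.0 kcal/mol in the cyanomethyl member's: a difference of 1.0 kcal/mol, too close to call.

The cyanomethyl member's reaction energy less the oxazol-2-yl member's equals the energy of an exchange on paper, in which the cyanomethyl member's reaction runs forwards and the oxazol-2-yl member's backwards.

Between the gas phase and the conductor-like model of toluene the shifts in reaction energy are -0.7 kcal/mol for the oxazol-2-yl member, -0.3 kcal/mol for the cyanomethyl member: the difference goes from -1.4 kcal/mol to -1.0 kcal/mol, a change of 0.4 kcal/mol.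

Within the class (329 counted pairs from 315 reactions), by size, reaction energies shift by 0.5 kcal/mol in the median and differences change by 0.3 kcal/mol; eight in ten differences change by no more than 0.8 kcal/mol; a lower member is named in the gas phase in 261 pairs; in the conductor-like model of toluene that member stays lower in 241, gives way in none, and the call is too close in 20; this pair was itself counted.

For one more pair from the class, the difference in the gas phase serves as the estimate in the conductor-like model of toluene, to within 0.8 kcal/mol eight times out of ten; the ranking is kept in 241 of 261 ranked pairs; single reaction energies are shifted more, but less than twice as much: 0.5 kcal/mol against 0.3 kcal/mol in the median; the accuracy of the continuum model is not what these counts test.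

Held against that rule, this pair's difference changes by 0.4 kcal/mol, within the rule's 0.8 kcal/mol; the cyanomethyl member lies lower in the gas phase, while in the conductor-like model of toluene no lower member can be named.

How often such an estimate holds was counted on some computed cases of the class; for further cases it may hold less often.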